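At the reactant end of the path every bond is still as drawn, and the step stands as `C[Si](C)(C)[C@:8]12[CH:10]=[CH:3][C@H:4]([O:1][C:11]1=O)[C:9](Br)=[CH:6]2>>C[Si](C)(C)[c:8]1[cH:10][cH:3][cH:4][c:9](Br)[cH:6]1.O=[C:11]=[O:1]`. As drawn, from left to right, this step is a retro-Diels-Alder loss of carbon dioxide from the bicyclic adduct of a 2-pyrone and an alkyne. The reactant `C[Si](C)(C)[C@:8]12[CH:10]=[CH:3][C@H:4]([O:1][C:11]1=O)[C:9](Br)=[CH:6]2` is a bicycle with two bridgehead carbons, C8 and C4, joined by three bridges of two atoms each. One bridge is the ester group: its carbonyl carbon C11 is bonded to C8, and its ring oxygen O1 is bonded to C4. Another bridge is the double bond between C10 and C3, with C10 on C8 and C3 on C4. The remaining bridge is the double bond between C6 and C9, with C6 on C8 and C9 on C4. C8 bears the trimethylsilyl group and has no hydrogen. C4 bears one hydrogen. C9 bears the bromine and is bonded directly to C4. C6, C10 and C3 bear one hydrogen each. Of the two groups, silicon therefore stands on a bridgehead and bromine on the carbon next to the other bridgehead, with C6 between C8 and C9.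

Two bonds break, C8-C11 and C4-O1, and none forms. Each of them joins a bridgehead to the ester bridge; C8-C11 is a carbon-carbon bond and C4-O1 a carbon-oxygen bond. C8 has four neighbours in the reactant, namely silicon, C10, C6 and C11, and three in the product. C4 likewise has four, namely hydrogen, C3, C9 and O1, and three in the product. The ester bridge leaves as carbon dioxide, `O=[C:11]=[O:1]`, in which C11 holds both oxygens and O1-C11 rises to a double bond. The six carbons C8, C10, C3, C4, C9 and C6 stay behind as the benzene ring of `C[Si](C)(C)[c:8]1[cH:10][cH:3][cH:4][c:9](Br)[cH:6]1`. In that ring C8-C10, C8-C6, C3-C4 and C4-C9 gain double-bond character. C10-C3 and C6-C9 are drawn double in the reactant and stand as benzene ring bonds in the product. The silyl group remains on C8, the bromine on C9 and the hydrogen on C4. The question for the path is how far C8-C11 and C4-O1 have come at the saddle point.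

Energies are electronic, at B3LYP-D3(BJ)/def2-SVP in the gas phase, counted from the minimum at the reactant end of the path; how far a bond has come means the share made of its change in Wiberg bond order between the path's two ends. 15.0 kcal/mol up to the saddle point, -54.3 kcal/mol from end to end of the path. The saddle point has C8-C11 at 1.77 Å (bond order 0.64) and C4-O1 at 1.91 Å (bond order 0.46). There the two breaking bonds have come 39% of their way on the mean; in its class, 372 steps computed alike, the median is 39% and eight of ten lie between 36% and 41%: this step lies inside that span. Of these steps the half with a reaction energy of -53.4 kcal/mol or under has its saddle points at a median of 39%, the other half at 39%: within a point of each other: in this class the two halves do not part; this step is of the more downhill half. The 167 classes computed alike, cut in three by their median reaction energies: in the most downhill third (-107.9 kcal/mol to -35.0 kcal/mol) the classes' saddle points lie at a median of 26%, in the middle third at 39%, in the third at the uphill end (-7.8 kcal/mol to +38.4 kcal/mol) at 51%; this step's class, at -53.4 kcal/mol, is of the first third; for related steps textbooks know this direction, the more downhill the earlier the saddle point, as the Hammond postulate. In 0 of every 100 steps of this step's class the bond that stands in C8-C11's place is further along at the saddle point than the one in C4-O1's, in 83 the other way round; in 17 the two are level or no call can be made; in this step C4-O1 is the further along. On a next step of this step's class allow for 3 points to either side of the class's median: eight of ten or more of its steps lie within that.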